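The first reaction is drawn as `[H]/N=[C:12](/C[C:5](C)=[O:3])[NH2:10]>>[H]/N=[C:12]1/C[C:5](C)([NH2:10])[O:3]1`. Two bonds form in it and one breaks. C5-N10 forms. C12-O3 forms as well. C12-N10 breaks. A fourth bond changes its order: C5-O3 drops to a single bond, from the double bond of the ketone, and its two atoms stay joined.

The second reaction is drawn as `C[C:2]#[C:9][CH:11]=O>>C[CH:2]=[C:9]=[C:11]=O`. One bond forms in it and one breaks. C2-H11 forms. C11-H11 breaks. Two further bonds change their order: C9-C11 rises to a double bond from a single bond, and C2-C9 drops to a double bond from a triple bond.

Now the molecule behind the first drawing. It is an open molecule with an amidine at one end and a ketone at the other. C12 is the amidine carbon: it carries an imino group with its one hydrogen, the amino group on N10, and a methylene group. That methylene group joins C12 to C5, the ketone carbon, which bears a methyl group and O3. One carbon stands between the two functional groups.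

The product on the right of the first drawing holds a ring of four atoms. Its members are C12, the methylene carbon, C5 and O3. The amino group that began on C12 ends on C5. O3, which began on C5 alone, ends bonded to both C5 and C12. C5 now has four single bonds, to the methylene carbon, the methyl group, N10 and O3. C12 keeps its imino group, which stands outside the ring. At the end there is a ring that was absent at the start, and one carbon, C5, that carries both oxygen and the amino group. The ketone and the amidine are both gone.

The bonds that change run around four atoms: from C5 to O3, from O3 to C12, from C12 to N10 and from N10 back to C5. At the transition state the reacting atoms form a ring of four atoms. Each of them is a carbon, a nitrogen or an oxygen. The hydrogens all stay where they were: the amino group keeps two, the imino group one, the methylene group two and the methyl group three. That makes eight bonds to hydrogen on the left of the drawing and eight on the right.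

The molecule behind the second drawing is an aldehyde with a triple bond beside it. A methyl group stands on C2. C2 is triply bonded to C9, C9 is singly bonded to C11, and C11 is the aldehyde carbon, with its oxygen and with H11. Nitrogen is absent here, and there is no ring.

The product keeps the order of the heavy atoms: methyl carbon, C2, C9, C11, oxygen. What moves is one atom, H11, from one end of a row of three carbons to the other: from C11 to C2. C2 now bears the former H11 next to the methyl group. Double bonds then link C2, C9, C11 and the oxygen in one row, and the end of that row is a ketene. The aldehyde and the triple bond are gone, and the chain stays open.

Here too the changing bonds run around four atoms: from C2 to C9, from C9 to C11, from C11 to H11 and from H11 back to C2. At the transition state the reacting atoms again form a ring of four atoms, and one member of that ring is a hydrogen. The methyl group keeps its three hydrogens throughout. With H11 that makes four bonds to hydrogen on the left of the drawing and four on the right, and on the right H11 has a new partner.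

Set next to each other, the two drawings share several features. Each shows one molecule turning into an isomer of itself, with every atom kept. Each has four bonds that change and a ring of four reacting atoms at the transition state. Each keeps the count of its bonds to hydrogen from left to right.

They part in other ways. The first reaction starts from seven heavy atoms, four carbons, two nitrogens and one oxygen; the second reaction starts from five, four carbons and one oxygen. In the first reaction an amino group moves and the product holds a ring; in the second reaction one hydrogen moves and the product is an open chain. The changing bonds of the first reaction all join heavy atoms, and the second reaction has two changing bonds that end at the same hydrogen.

Going by the named atoms of both drawings, one or more of the bonds that form or break in the second reaction end at a hydrogen atom, in the first reaction none does; both start from one molecule and end as one; the two are paired because their electronic barriers lie within 5.0 kcal/mol, their heavy atoms within three, they share no molecule and are not of one class.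

Each barrier is counted from the minimum at the reactant end of the path; all stand at ωB97M-V/def2-TZVP on geometries from B3LYP-D3(BJ)/def2-SVP in the gas phase. A frequency calculation at B3LYP-D3(BJ)/def2-SVP gives the zero-point and thermal terms; the temperature is 298.15 K.

From electronic energy to free energy, the first reaction's barrier in kcal/mol reads 77.4 (electronic energy), 75.5 (zero-point energy added), 74.9 (enthalpy), 77.2 (free energy, harmonic, 1 atm), 76.5 (free energy, low modes after Grimme, 1 M).

From electronic energy to free energy, the second reaction's barrier in kcal/mol reads 76.8 (electronic energy), 73.5 (zero-point energy added), 73.0 (enthalpy), 74.6 (free energy, harmonic, 1 atm), 74.1 (free energy, low modes after Grimme, 1 M).

From 1 atm to 1 M neither free-energy barrier moves: in each reaction one species becomes one saddle point. What is left of the last step once the standard state is set aside, about -0.7 in the first reaction and about -0.6 kcal/mol in the second, is the low modes' treatment after Grimme.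

The two barriers, within 1.0 kcal/mol of each other in electronic energy, lie 2.4 kcal/mol apart in free energy (low modes after Grimme, 1 M), the first reaction's the higher.

Zero-point energy changes the first reaction's barrier less the second's by +1.4, the step to enthalpy by -0.1, the step to free energy by +0.7 and the last step by -0.2 kcal/mol: +1.8 kcal/mol in all, from +0.6 kcal/mol in electronic energy to +2.4 kcal/mol in free energy (low modes after Grimme, 1 M); a plus raises the first reaction's barrier against the second's.

No other step moves the gap as far as zero-point energy does; that step leads in 74 of every 100 pairs of this kind (a hydrogen at the changing bonds in one reaction alone; both from one molecule to one) drawn as this one is, computed alike, in which one step leads at all.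

With zero-point energy the second reaction's barrier changes by -3.3 and the first reaction's by -1.9 kcal/mol: the lower step, by 1.4 kcal/mol, is the second reaction's.

In the second reaction as drawn, C11-H11 breaks at the aldehyde end of the chain, on the carbon that also holds the oxygen.

In the calculation, above 2,500 cm-1 the first reaction has eight modes in the reactant and eight at the saddle point, the second four and three; in both the first count equals the number of bonds to hydrogen atoms; in the second reaction one bond to hydrogen breaks, C11-H11, and one such mode is missing at the saddle point; in the first reaction none breaks and none is missing.

For the bonds to hydrogen in both drawings and for everything else, of the two zero-point steps the modes above 2,500 cm-1 give 0.0 in the first reaction and -4.1 kcal/mol in the second, 4.1 kcal/mol apart, the lower in the second reaction; all other modes together give -1.9 in the first and +0.8 kcal/mol in the second.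

Between the amidine with its ketone and the aldehyde with its triple bond, as in 79 of 100 pairs of this kind, the reaction with a hydrogen among the atoms whose bonds form or break has the lower zero-point step; this share is counted over all pairs of the kind, and asks only which zero-point step is the lower.

Stretches of bonds to hydrogen make up the modes above 2,500 cm-1; the second reaction's saddle point has one such stretch fewer than the reactant, that of the bond to hydrogen that breaks, and that stretch's zero-point energy comes off the barrier; the modes above 2,500 cm-1 put 4.1 kcal/mol between the two zero-point steps, and all other modes together take back 2.7 kcal/mol of it.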